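The groups on the reacting atoms can be read off the step as drawn, `C1N(C(=O)/[CH:3]=[CH:2]/CCCCCCc2ccccc2)CCCC1.[cH:8]1[cH:7][cH:1]o[cH:4]1>>[C@@H:1]12[CH:7]=[CH:8][C@@H:4]([C@@H:2](CCCCCCc3ccccc3)[C@@H:3]1C(N1CCCCC1)=O)O2`. C3 carries the amide carbonyl, and C2 carries the alkyl chain that ends in a phenyl ring. In the furan, C1 and C4 are each bonded to the ring oxygen, while C7 and C8 lie between them.

What has to change? C2-C4 forms and C3-C1 forms, so a new ring closes and the oxygen becomes a bridge between C1 and C4. C3-C2 falls to a single bond. C4-C8 and C7-C1 drop to single bonds, and C8-C7 becomes double. The reaction is a Diels-Alder reaction.

How hard should this step be? The forecaster had the structures, the changing bonds, the method and the questions, but no number. The forecaster reasoned that the furan would have to give up its ring stabilisation. It argued that the amide would be a weak acceptor because nitrogen donation into the carbonyl should reduce its pull on the alkene. It expected further that the chain on C2 would raise the acceptor orbital of the alkene. The forecaster thought that contacts of the furan with the amide's ring and the chain should reduce the electronic barrier. From these costs and this help the forecaster inferred a figure for the barrier.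

Which forming bond should be the shorter one? The forecaster reasoned that polarisation by the carbonyl would make C2 the electrophilic end of the alkene. It expected C4 to attack there, so C2-C4 should be the shorter of the forming bonds. The forecaster thought that the chain on C2 and the weak pull of the amide should keep that difference moderate. It reasoned that the furan would be a poor diene and the product only weakly stabilised, and it expected both forming bonds to be fairly short. A neural network potential named OrbMol v2 supplied both energies and geometries. The potential aims to copy ωB97M-V/def2-TZVPD. Energies and geometries both carry a correction from a small network taught on similar steps at the potential's target DFT level.

What does the transition state look like? C2-C4 at the transition state, 2.01 Å, is shorter than C3-C1, 2.22 Å. The blind forecast of 2.09 Å for C2-C4 at the transition state is 0.08 Å longer than the calculated value. The guess of 2.34 Å for C3-C1 is 0.12 Å longer than the calculated value.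

How much bonding does that geometry carry? The charges and the Wiberg bond orders were computed with GFN2-xTB. The forming bonds show a bond order of 0.43 for C2-C4 in the transition state and a bond order of 0.31 for C3-C1. The alkene of the substrate has a bond order of 1.42 for C3-C2. Around the furan ring the computation finds a bond order of 1.28 for C4-C8, a bond order of 1.55 for C8-C7 and a bond order of 1.33 for C7-C1.

Which partner gives up charge? The furan has given up electron density at the transition state, and the substrate has taken up electron density at the transition state.

What is the barrier? Gas-phase electronic energy is meant, counted from the separate molecules. The calculation arrives at a barrier that comes to 20.4 kcal/mol. The blind forecast of 22.0 kcal/mol for the barrier lies 1.6 kcal/mol over the calculated value. A single starting conformer lies behind the barrier.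

What does the product look like, and where does the step finish in energy? The new bonds stand with C2-C4 at 1.56 Å at the path's end and C3-C1 at 1.57 Å in the path's last minimum. The balance of the step is a -16.4 kcal/mol reaction energy, between the separate, relaxed molecules of the two sides. The carbonyl group on the alkene lies away from the diene (exo), and the other approach is not told here.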